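In `c1ccc([C:2](C2CC2)=[O+:4][BH3-:1])cc1>>c1ccc([C@@H:2](C2CC2)[O:4][BH2:1])cc1`, C2 carries a phenyl ring and a cyclopropyl ring, and O4 beside it carries the boron atom B1. The step drawn here, read from left to right, is a hydride shift from boron to carbon in the Lewis adduct of a borane and a carbonyl compound. On the left stands the adduct of borane with cyclopropyl phenyl ketone, `[BH3-:1][O+:4]=[C:2](c1ccccc1)C1CC1`. Here C2 has three neighbours, with a double bond to O4; O4 bears a formal positive charge and B1 a formal negative charge. B1 has four neighbours on this side: O4, H1 and two other hydrogens. The phenyl ring has six carbons and the cyclopropyl ring three. On the right stands `[BH2:1][O:4][C@@H:2](c1ccccc1)C1CC1`, in which O4 links C2 to a boron atom with two hydrogens. H1-C2 forms: H1 passes from B1 to C2. B1-H1 breaks. C2-O4 drops to a single bond. On the product side C2 has four different groups, namely phenyl, cyclopropyl, the former H1 and O4, and the structure is drawn as one mirror-image form at that centre. B1 has three neighbours there, and neither B1 nor O4 carries a formal charge. Both levels are run on one set of geometries, from B3LYP-D3(BJ)/def2-SVP; a reaction energy is the difference between the reactant and the product, each at its lowest located minimum; the energies are electronic, in the gas phase. The reaction energy of this step is -32.6 kcal/mol at M06-2X/def2-TZVP, -31.1 kcal/mol at ωB97M-V/def2-TZVP; that is a shift of +1.5 kcal/mol. For this class (253 counted steps), the same change of level shifts the reaction energy by +2.2 kcal/mol in the median, by +1.8 kcal/mol to +2.6 kcal/mol in eight of ten; among those counted, this step lies under that span. For a further step of this class, the estimate of the reaction energy at ωB97M-V/def2-TZVP is the value at M06-2X/def2-TZVP plus 2.2 kcal/mol, usually to within 0.4 kcal/mol, that span's farthest reach from its median; it is the shift's spread that the margin measures: how near either level comes to the true value is another matter. On this step: -32.6 kcal/mol plus 2.2 kcal/mol gives -30.4 kcal/mol, where ωB97M-V/def2-TZVP gives -31.1 kcal/mol; the difference, 0.7 kcal/mol, is outside the margin.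

How often such an estimate holds was counted on some computed cases of the class; for further cases it may hold less often.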